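Two molecules meet here. In `C[C:3]#[N+:6][CH2-:7]` the carbon C3 bears a methyl group and is triply bonded to N6, which carries a formal positive charge; N6 is joined in turn to C7, a methylene carbon with a formal negative charge. C3 and C7 are the two ends of this three-atom unit. In `C[C:5]#[C:4]c1cccnc1` the triple bond joins C5, which bears a methyl group, to C4, which bears a pyridyl ring attached through the ring carbon next but one to the nitrogen. The two ends of one molecule can meet the two ends of the other in two ways, and each way forms two bonds. Path 2 is drawn as `C[C:3]#[N+:6][CH2-:7].C[C:5]#[C:4]c1cccnc1>>C[C:3]1=[N:6][CH2:7][C:5](C)=[C:4]1c1cccnc1`: C3-C4 forms and C7-C5 forms. In its product `C[C:3]1=[N:6][CH2:7][C:5](C)=[C:4]1c1cccnc1` the pyridyl-bearing C4 stands next to C3, and the methyl-bearing C5 stands next to C7. Path 1 is drawn as `C[C:3]#[N+:6][CH2-:7].C[C:5]#[C:4]c1cccnc1>>C[C:3]1=[N:6][CH2:7][C:4](c2cccnc2)=[C:5]1C`: C3-C5 forms and C7-C4 forms. Its product `C[C:3]1=[N:6][CH2:7][C:4](c2cccnc2)=[C:5]1C` has the methyl-bearing C5 next to C3 and the pyridyl-bearing C4 next to C7. Either path closes a five-membered ring that holds one nitrogen atom, and the two products differ in the places of the methyl group and the pyridyl ring on that ring. In both products C4 and C5 are joined by a double bond, and N6 is doubly bonded to C3.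

The forecaster reasoned that C7 would be the nucleophilic end of the first molecule and C3 its electrophilic end. It reasoned that the pyridyl ring would polarize the triple bond as a conjugating and mildly electron-withdrawing group. A nucleophile should then prefer to attack C5, and the density building on C4 would spread into the ring. The methyl group on C5 was thought to be too weakly donating to override this. Path 2 would bring C7 to C5 and C3 to C4, and the pyridyl ring would stabilize the electron density on C4. Path 1 would put the nucleophilic end on C4 and would leave the methyl-bearing carbon to stabilize the developing charge poorly. The forecaster expected that path 2 would have the lower barrier. The level is ωB97M-V/def2-TZVP//B3LYP-D3(BJ)/def2-SVP in the gas phase and the energies are given in electronic energy, unless something else is named; a barrier is counted from the separated molecules. The blind forecast that path 2 would have the lower barrier does not hold: the barrier in electronic energy above the separated molecules at ωB97M-V/def2-TZVP//B3LYP-D3(BJ)/def2-SVP in the gas phase on path 2, 9.2 kcal/mol, and that on path 1, 9.4 kcal/mol, are about the same.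

Set side by side, the barrier in electronic energy above the separated molecules at ωB97M-V/def2-TZVP//B3LYP-D3(BJ)/def2-SVP in the gas phase of path 1 and that of path 2 lie 0.2 kcal/mol apart, which counts as about the same. Path 2 and path 1 lie too close to name a winner.

What do the two transition states look like? Charges are IAO charges and bond orders are Wiberg bond orders in the IAO basis, at B3LYP-D3(BJ)/def2-SVP. The transition state is early in both paths, and the two paths are about the same in the mean share of their change in bond order that the two forming bonds have made and the synchronicity, all at the transition state. On path 2 the calculation has C7 with a charge of -0.28 e at the transition state of path 2 beside C3 with a charge of 0.08 e. The former triple bond of this path contributes C4 with a charge of -0.10 e and C5 with a charge of -0.05 e. Path 1 shows C7 with a charge of -0.23 e at the transition state of path 1 and C3 with a charge of 0.06 e at the ends of the first molecule. Its former triple bond contributes C5 with a charge of -0.04 e and C4 with a charge of -0.11 e. At the methylene end, the charge on C7 at the transition state of path 2, -0.28 e, is more negative than that at the transition state of path 1, -0.23 e.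

On the product side, the reaction energy in electronic energy between the separate, relaxed molecules of the two sides at ωB97M-V/def2-TZVP//B3LYP-D3(BJ)/def2-SVP in the gas phase on path 2, -94.9 kcal/mol, and that on path 1, -95.1 kcal/mol, are about the same. Last comes the second pair of barriers: the barrier in electronic energy above the separated molecules at B3LYP-D3(BJ)/def2-SVP in the gas phase on path 2, 6.1 kcal/mol, and that on path 1, 6.1 kcal/mol, are about the same.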